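The bonds to be made and broken are read from the labels of `CO[C:4](=[O:3])[CH-:7][N+:2]#[C:6]C(F)(F)F>>CO[c:4]1[o:3][c:6](C(F)(F)F)[n:2][cH:7]1`: C6-O3 is the one new bond, and no pair of bonded atoms comes apart. The step drawn here, read from left to right, is a ring closure of a C-acyl nitrile ylide to an oxazole. The left side is one open-chain molecule, a methyl ester with the nitrile ylide unit on its alpha carbon. That carbon is C7, which bears one hydrogen and the formal negative charge. N2 bears the formal positive charge and is joined to C6 by a triple bond. C6 carries the trifluoromethyl group. O3 is the carbonyl oxygen of the ester, joined to C4 by a double bond, and C4 carries the methoxy group. The right side is one neutral molecule of the same atoms, an oxazole, whose five-membered ring holds one oxygen and one nitrogen. C6-O3 closes that ring. O3, a terminal oxygen on the left, is a ring oxygen on the right, bonded to both C4 and C6. In the drawing, C4-O3 drops to a single bond, C7-C4 rises to a double bond, and C6-N2 drops from a triple to a double bond. C7 and N2 carry no formal charge on the right side. Everything here is at B3LYP-D3(BJ)/def2-SVP in the gas phase, the geometries and harmonic frequencies too; a reaction energy here is the product side's energy less the reactant side's, taken between the reactant and the product, each at its lowest located minimum; throughout this class one molecule becomes another. The correction of this step is +1.6 kcal/mol: its reaction energy is -23.7 kcal/mol in electronic energy and -22.1 kcal/mol with zero-point energy. With the count of molecules unchanged no vibration is won from free motion or lost to it; each vibration holds zero-point energy even at absolute zero, and the correction comes from how stiff the vibrations are on either side. Across all classes, over 17,607 computed steps in which one molecule becomes another (none larger than 26 non-hydrogen atoms), the corrections centre on a median of 0.0 kcal/mol, with four in five between -0.9 kcal/mol and +1.9 kcal/mol; without a class to go by, the rule by the count of molecules gives the estimate: the electronic reaction energy itself, with a margin of 1.9 kcal/mol. In this class by itself 54 steps are counted: a median correction of +2.2 kcal/mol, with four in five from +1.8 kcal/mol to +2.5 kcal/mol; this step's own correction lies under that range. For a further step of the class: add 2.2 kcal/mol to its electronic reaction energy to obtain the one with zero-point energy; margin 0.4 kcal/mol, that range's farthest reach from its median, which covers at least four in five of the counted steps; what the margin covers is the correction's spread, not the error of a reaction energy. Here the rule by the count of molecules leaves -23.7 kcal/mol as it stands, and the calculation gives -22.1 kcal/mol: a gap of 1.6 kcal/mol, inside that rule's margin of 1.9 kcal/mol. The class's rule, worked likewise: -23.7 kcal/mol plus 2.2 kcal/mol gives -21.5 kcal/mol, and that lies 0.6 kcal/mol from the computed -22.1 kcal/mol, outside the class's margin of 0.4 kcal/mol; the nearer estimate is the class's.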